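Student: How does this step run, and how high is its barrier?

Tutor: Let us begin with the drawing, `C[Si](C)(C)O[C:8]([CH:7]=[CH2:5])=[CH2:1].[CH2:3]=[S:6]>>C[Si](C)(C)O[C:8]1=[CH:7][CH2:5][S:6][CH2:3][CH2:1]1`. Partner A is `[CH2:5]=[CH:7][C:8](=[CH2:1])O[Si](C)(C)C`, which bears C1, C5, C7 and C8, and partner B is `[CH2:3]=[S:6]`, which bears C3 and S6. The trimethylsilyloxy group sits on C8, right next to the reacting end C1, and C7, next to the reacting end C5, carries a hydrogen. C1 and C5 are the two methylene ends of partner A. C3 is a methylene carbon doubly bonded to S6.

The step drawn here, read from left to right, is a hetero-Diels-Alder reaction of a diene with a thiocarbonyl compound.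

Now compare the two sides of the drawing. C1-C3 forms and C5-S6 forms. C8-C7 rises to a double bond, C1-C8 drops to a single bond, C7-C5 drops to a single bond and C3-S6 drops to a single bond. The product is a six-membered ring with one sulfur atom, and the trimethylsilyloxy group stays on that ring.

This leaves several open questions. How long are the new bonds at the transition state? How far has each come? Which partner gives up electrons? What does it cost to bend each partner into shape?

Take the lengths. The optimised structure has 2.28 Å for C1-C3 and 2.75 Å for C5-S6 at the transition state. For comparison, the finished ring has C1-C3 measuring 1.54 Å at the product end of the path and C5-S6 measuring 1.86 Å.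

For progress we need a measure: the bond orders are of Wiberg's kind, in the IAO basis and the charges are IAO charges, at B3LYP-D3(BJ)/def2-SVP. C1-C3 has made 28% of its change in bond order at the transition state, and C5-S6 has made 17% of its change in bond order. The bond order of C1-C3 at the transition state, 0.33, is larger than that of C5-S6, 0.20. Inside partner A the same structure shows C8-C7 with a bond order of 1.20 at the transition state, C1-C8 with a bond order of 1.50 and C7-C5 with a bond order of 1.70. The two forming bonds have made 23% of their change in bond order on average, and this is an early transition state. Along the path the bonds change in one stage, with a synchronicity of 0.76 at the transition state.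

Next, the electrons. Partner A has given up 0.19 e of charge at the transition state, and partner B has taken up 0.19 e of charge at the transition state. On S6 the path has a charge of -0.02 e on S6 at the reactant end of the path and then a charge of -0.11 e on S6 at the transition state.

What about the cost of bending? Here we turn to energies, and energies are given in electronic energy at ωB97M-V/def2-TZVP//B3LYP-D3(BJ)/def2-SVP in the gas phase and a barrier is counted from the separated molecules, unless something else is named. The electronic distortion energy of partner B at B3LYP-D3(BJ)/def2-SVP in the gas phase, 3.9 kcal/mol, is smaller than that of partner A, 11.8 kcal/mol. Beside these costs stands an electronic interaction energy of -17.3 kcal/mol between the two distorted partners at the transition state at B3LYP-D3(BJ)/def2-SVP in the gas phase.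

So how high is the step? The calculation finds a barrier that comes to 6.0 kcal/mol in electronic energy above the separated molecules at ωB97M-V/def2-TZVP//B3LYP-D3(BJ)/def2-SVP in the gas phase.

And where does it end? The step closes with a reaction energy of -48.2 kcal/mol in electronic energy between the separate, relaxed molecules of the two sides at ωB97M-V/def2-TZVP//B3LYP-D3(BJ)/def2-SVP in the gas phase.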